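The ring of atoms in which the bonds change has five members, and it appears in the reaction as drawn: `[N-:2]=[N+:8]=[O:3].CC(=O)OC[C:5]#[C:1]C>>CC(=O)OC[c:5]1[n:2][n:8][o:3][c:1]1C`.

As drawn, from left to right, this step is a 1,3-dipolar cycloaddition of nitrous oxide to an alkyne.

The left side holds two molecules. Nitrous oxide, `[N-:2]=[N+:8]=[O:3]`, is an open chain of three atoms, with a double bond between N2 and N8 and another between N8 and O3; N2 carries the formal negative charge and N8 the formal positive charge. Its partner, `C[C:1]#[C:5]COC(C)=O`, is an acetate ester with the triple bond C1-C5 in its carbon chain. C1 carries a methyl group, and C5 carries the methylene group that links the triple bond to the ester oxygen. The right side holds one molecule, `CC(=O)OC[c:5]1[n:2][n:8][o:3][c:1]1C`, whose five-membered ring consists of C5, N2, N8, O3 and C1 and which has no formal charges. Two bonds are new on this side: O3-C1 forms at the oxygen end of the chain, and N2-C5 forms at its nitrogen end. No bond is gone: the former triple bond C1-C5 and the former double bonds O3-N8 and N8-N2 stand in the product as bonds of the ring.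

For both reaction energies the reactant side's energy is taken off the product side's: a difference between the separate, relaxed molecules of the two sides; everything here is at B3LYP-D3(BJ)/def2-SVP in the gas phase, the geometries and harmonic frequencies too; throughout this class two molecules become one. This step's reaction energy: -48.8 kcal/mol in electronic energy, -45.1 kcal/mol with zero-point energy; the correction is +3.7 kcal/mol. Zero-point energy is what vibrations hold even at absolute zero, and the correction is its change from the reactant side to the product side; where two molecules join, part of their translation and rotation turns into new vibrations, which add to the product side's zero-point energy. Over 30,156 computed steps of every class in which two molecules become one (up to 28 non-hydrogen atoms), the corrections have +4.5 kcal/mol as their median, and four in five of them lie from +3.4 kcal/mol to +5.6 kcal/mol; a step of an unknown class can go by the rule by the count of molecules: add 4.5 kcal/mol to its electronic reaction energy, with a margin of 1.1 kcal/mol. That count is mostly of cycloadditions, though, and a whole class of any kind can lie outside its margin. In this one class 119 steps are counted: median correction +3.6 kcal/mol, four fifths of them between +3.3 kcal/mol and +3.8 kcal/mol; the step told here stands inside that range. For a further step of the class: add 3.6 kcal/mol to its electronic reaction energy to obtain the one with zero-point energy; margin 0.3 kcal/mol, and at least four in five of the counted corrections lie that near the median; both margins are on the correction between the two kinds of energy, neither on the level's own error. This step by the count of molecules: -44.3 kcal/mol, against -45.1 kcal/mol from the calculation, a gap of 0.8 kcal/mol, inside the count's margin of 1.1 kcal/mol. The class's rule on this step: -48.8 kcal/mol plus 3.6 kcal/mol gives -45.2 kcal/mol, which lies 0.1 kcal/mol from the computed -45.1 kcal/mol, inside the class's margin of 0.3 kcal/mol; here the class's rule comes nearer.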